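Let us start with what is on the board. The three-atom molecule, `[CH:2]#[N+:4][NH-:9]`, is a chain: C2 carries one hydrogen, N4 in the middle carries the formal plus charge, and N9 carries one hydrogen and the formal minus charge. The other molecule, `COC(=O)O[CH:7]=[CH2:3]`, has a carbon-carbon double bond between C7 and C3. C7 bears one hydrogen and the oxygen of the methyl carbonate group, and C3 is a methylene end.

Each end of the chain can meet each end of the double bond, so there are two ways to pair them. Let us write out the fork. On the substituted carbon at nitrogen path, `[CH:2]#[N+:4][NH-:9].COC(=O)O[CH:7]=[CH2:3]>>COC(=O)O[C@@H:7]1[NH:9][N:4]=[CH:2][CH2:3]1`, C2-C3 forms and N9-C7 forms. On the substituted carbon at carbon path, `[CH:2]#[N+:4][NH-:9].COC(=O)O[CH:7]=[CH2:3]>>COC(=O)O[C@@H:7]1[CH:2]=[N:4][NH:9][CH2:3]1`, C2-C7 forms and N9-C3 forms. In both, C3-C7 drops to a single bond and C2-N4 drops to a double bond. Either way a five-membered ring closes. The two products differ in the neighbours of C7: `COC(=O)O[C@H:7]1[CH2:3][CH:2]=[N:4][NH:9]1` has N9 on C7, and `COC(=O)O[C@@H:7]1[CH:2]=[N:4][NH:9][CH2:3]1` has C2 on C7.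

Before any number, let us hear a forecaster working blind. The forecaster reasoned that the oxygen on C7 would push electron density onto C3. It reasoned that C2 would be the electrophilic end of the chain and N9 the nucleophilic end. The forecaster expected that the contact of C2 with C3 would give the best orbital match, and that N9 would then approach C7 beside the stabilising oxygen. The rival pairing was thought to mismatch both polarity and orbital coefficients. The forecaster expected that the substituted carbon at nitrogen path would have the lower barrier. The forecaster judged that the gap would be clear but moderate.

Unless something else is named, an energy here is an electronic energy at ωB97M-V/def2-TZVP on geometries from B3LYP-D3(BJ)/def2-SVP in the gas phase, and a barrier is counted from the separated molecules. On the order of the two barriers, the blind forecast that the substituted carbon at nitrogen path would have the lower barrier holds: the barrier in electronic energy above the separated molecules at ωB97M-V/def2-TZVP//B3LYP-D3(BJ)/def2-SVP in the gas phase on the substituted carbon at carbon path, 10.0 kcal/mol, is higher than that on the substituted carbon at nitrogen path, 7.7 kcal/mol. The blind forecast of 2.5 kcal/mol for the gap by which the substituted carbon at nitrogen path would lie below the other, both barriers taken in electronic energy above the separated molecules at ωB97M-V/def2-TZVP//B3LYP-D3(BJ)/def2-SVP in the gas phase, came out 0.2 kcal/mol too large, which counts as a hit.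

Now we walk each path to its saddle point. Both saddle points hold the reacting atoms in a ring of five atoms. The bond orders are of Wiberg's kind, in the IAO basis, at B3LYP-D3(BJ)/def2-SVP. The optimised structure on the nitrogen side has C2-C3 at 2.28 Å and N9-C7 at 2.44 Å at the transition state of the substituted carbon at nitrogen path. How far have the two new bonds come at that point? In the calculation, C2-C3 has covered 28% of the way to its product bond order, and N9-C7 has covered 19% of the way to its product bond order.

What do we find for the other pairing? The computed saddle point has C2-C7 at 2.30 Å and N9-C3 at 2.32 Å at the transition state of the substituted carbon at carbon path. Here C2-C7 has covered 27% of the way to its product bond order, and N9-C3 has covered 27% of the way to its product bond order. At the transition state of the substituted carbon at carbon path, C2-C7 and N9-C3 are about equally far along.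

Where do these saddle points stand on the way from reactants to products? The transition state is early in both paths.

We now set the two paths side by side: the barrier in electronic energy above the separated molecules at ωB97M-V/def2-TZVP//B3LYP-D3(BJ)/def2-SVP in the gas phase of the substituted carbon at nitrogen path lies 2.3 kcal/mol below that of the substituted carbon at carbon path. The substituted carbon at nitrogen path is favoured over the substituted carbon at carbon path, of the paths computed.

Beyond each saddle point stand the two rings, and the reaction energy in electronic energy between the separate, relaxed molecules of the two sides at ωB97M-V/def2-TZVP//B3LYP-D3(BJ)/def2-SVP in the gas phase on the substituted carbon at nitrogen path, -74.4 kcal/mol, is lower than that on the substituted carbon at carbon path, -66.9 kcal/mol. We close the board with the same two saddle points: the barrier in electronic energy above the separated molecules at B3LYP-D3(BJ)/def2-SVP in the gas phase on the substituted carbon at nitrogen path, 4.2 kcal/mol, is lower than that on the substituted carbon at carbon path, 6.2 kcal/mol.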